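`C[SiH2:1][CH2:4]/[CH:9]=[CH:2]/c1ccc(F)cc1>>C[SiH2:1][C@H:2](c1ccc(F)cc1)[CH:9]=[CH2:4]`

`C[SiH2:1][CH2:4]/[CH:9]=[CH:2]/c1ccccc1Cl>>C[SiH2:1][C@@H:2](c1ccccc1Cl)[CH:9]=[CH2:4]`

The two reactions shown share their class: either one, taken from left to right as drawn, is a 1,3-silyl shift of an allylsilane.

The single change between the two structures is the aryl group on C2: the 4-fluorophenyl member carries a 4-fluorophenyl group there, and the 2-chlorophenyl member carries a 2-chlorophenyl group. On the left-hand side of each reaction stands a linear allylsilane, in which Si1 bears a methyl group and two hydrogens and is bonded to the methylene carbon C4. C4 is joined through C9 to C2, the alkene carbon that holds the aryl group. On the right-hand side stands the branched isomer, in which C2 is a stereocentre that bears Si1, the aryl group, one hydrogen and a terminal vinyl group made up of C9 and C4. For both members, the Si1-C2 bond forms and the Si1-C4 bond breaks. C4-C9 rises to a double bond, and C9-C2 drops to a single bond. On both sides, the changed group sits directly on C2, one of the atoms whose bonds change. Within that group, the chlorine stands ortho to the ring carbon attached to C2, and the fluorine stands para to it.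

The level B3LYP-D3(BJ)/def2-SVP and the gas phase are common to the four reaction energies; a difference of 1.0 kcal/mol or less is too close to call; above that, the lower reaction energy is the more negative or less positive one; one definition serves both members: right-hand side less left-hand side, taken between the reactant and the product, each at its lowest located minimum; the same structures, optimised at B3LYP-D3(BJ)/def2-SVP, are used for both kinds of energy, and the harmonic frequencies come from that level; free energy is meant at 298.15 K, with each molecule as an ideal gas at 1 atm.

In electronic energy the 4-fluorophenyl member shows a reaction energy of 6.2 kcal/mol, the 2-chlorophenyl member one of 4.9 kcal/mol: the 2-chlorophenyl member is lower in reaction energy by 1.3 kcal/mol.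

The 4-fluorophenyl member's reaction energy in free energy amounts to 6.3 kcal/mol, the 2-chlorophenyl member's to 4.9 kcal/mol: a difference of 1.4 kcal/mol, and the 2-chlorophenyl member lies lower.

The difference, the 2-chlorophenyl member's reaction energy less the 4-fluorophenyl member's, is what a formal exchange would cost or give: the 2-chlorophenyl member's reaction forwards together with the 4-fluorophenyl member's backwards.

As the kind of energy changes, the 4-fluorophenyl member's reaction energy shifts by +0.1 kcal/mol, the 2-chlorophenyl member's by 0.0 kcal/mol; with its sign, the difference is -1.3 kcal/mol before and -1.4 kcal/mol after the change, 0.1 kcal/mol apart.

For 241 pairs from 183 reactions of the class, one reaction energy shifts by 0.4 kcal/mol and a pair's difference by 0.4 kcal/mol (median sizes); in eight pairs out of ten the difference changes by 0.9 kcal/mol at most; of 133 pairs with a lower member in electronic energy, that member is still the lower in free energy in 111, the other one in none, and the call is too close in 22; this pair was itself counted.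

In the case of one more pair from this class, carry the difference in electronic energy over unchanged; eight times out of ten the difference in free energy lies within 0.9 kcal/mol of that; the lower member stays the lower in 111 of 133 pairs that can be ranked; for a single reaction energy the median shift, 0.4 kcal/mol, is not above the 0.4 kcal/mol by which a difference changes; the 0.9 kcal/mol reflects how the differences scatter, not how accurate the harmonic treatment is.

Held against that rule, this pair's difference changes by 0.1 kcal/mol, within the rule's 0.9 kcal/mol; and the 2-chlorophenyl member keeps the lower reaction energy from electronic energy to free energy.

How often such an estimate holds was counted on some computed cases of the class; for further cases it may hold less often.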